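What can be read off the drawing alone? The reactant `C#[C:9][C@H:7](C)[CH2:2][C:3](C)=O` has a stereocentre, C7, that carries a methyl group, a hydrogen, the alkyne carbon C9 and the methylene carbon C2. C2 is joined in turn to the carbonyl carbon C3, which also bears a methyl group and the oxygen. C9 is the inner carbon of a terminal alkyne. The products are propene, `C[CH:7]=[CH2:2]`, and a methyl alkynyl ketone, `C#[C:9][C:3](C)=O`. To get there, C3-C9 forms, C7-C9 breaks, C2-C3 breaks, and C7-C2 rises to a double bond. The reacting atoms C9, C7, C2 and C3 form a ring of four atoms at the transition state.

What would one anticipate with nothing but these structures? The forecaster reasoned that an exchange within so small a cyclic array would lack orbital assistance, so that the shift should be costly in energy. It thought the pi system of the alkynyl carbon could bridge C7 and C3 during the transfer, and it thought the carbonyl at C3 could accept the incoming carbon. The forecaster pictured the alkynyl transfer as the leading event: C7-C9 would stretch first and C3-C9 would form in response. It expected C2-C3 to break only afterwards, so that the path would run in two stages over a single saddle, migration and then release of the alkene. The forecaster judged the reaction to be roughly thermoneutral and the saddle to be mainly the alkynyl group in mid-transfer, so it guessed a central transition state.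

Before any number can be weighed, its meaning has to be fixed. On energies: unless something else is named, an energy here is an electronic energy at B3LYP-D3(BJ)/def2-SVP in the gas phase, and a barrier is counted from the minimum at the reactant end of the path. On bonding: the bond orders are of Wiberg's kind, in the IAO basis.

Where do the four ring atoms stand at the start of the stretch, and what has already been paid in energy? In the calculation, 3% into the stretch of the path in which the bonds change, the electronic energy at B3LYP-D3(BJ)/def2-SVP in the gas phase stands at 25.2 kcal/mol above the minimum at the reactant end of the path; C3-C9 is 2.15 Å long (bond order 0.10), C7-C9 is 1.55 Å long (0.98), C2-C3 is 1.54 Å long (0.95).

The next thing to know is the top of the path, and how the three bonds share the change there. Where is it? The computed path says that the transition state comes at 51% of the stretch of the path in which the bonds change. At that place, 51% into the stretch of the path in which the bonds change, the electronic energy at B3LYP-D3(BJ)/def2-SVP in the gas phase stands at 81.8 kcal/mol above the minimum at the reactant end of the path; C3-C9 is 1.67 Å long (bond order 0.71), C7-C9 is 2.03 Å long (0.35), C2-C3 is 1.75 Å long (0.65).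

How high is the top, then? The path's own level yields a barrier in electronic energy above the minimum at the reactant end of the path at B3LYP-D3(BJ)/def2-SVP in the gas phase that comes to 81.8 kcal/mol. A single-point energy on the same geometry gives a barrier in electronic energy above the minimum at the reactant end of the path at ωB97M-V/def2-TZVP//B3LYP-D3(BJ)/def2-SVP in the gas phase that comes to 86.5 kcal/mol. On the height, the blind forecast of 70.0 kcal/mol for the barrier in electronic energy above the minimum at the reactant end of the path at B3LYP-D3(BJ)/def2-SVP in the gas phase lies 11.8 kcal/mol under the calculated value.

Which of the bonds can be put in sequence? The computed bond orders allow one statement: along the path C3-C9 changes before C2-C3. The midpoints of these two bonds show where: C3-C9 is half changed at 39% of the stretch of the path in which the bonds change, and C2-C3 is half changed at 61% of that stretch. For the third bond, C7-C9 is half changed at 43% of that stretch.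

What of the two bonds at the migrating carbon? The blind forecast that C7-C9 would change before C3-C9 along the path stays open: the calculation does not settle it.

How many stages does the path have? The forecast that the path would run in two stages does not hold: along the path the bonds change in one stage.

As to the place of the saddle, the forecast that the transition state would be central holds: judged by how far the bond changes have come, the transition state is central.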